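Start with what sits on the reacting atoms, in this drawing: `CC[C@@:5]1(c2ccc([N+](=O)[O-])cc2)[CH2:3][C:6](=O)[O:8]1>>CC[C:5](c1ccc([N+](=O)[O-])cc1)=[CH2:3].O=[C:6]=[O:8]`. The step drawn here, read from left to right, is a loss of carbon dioxide from a beta-lactone ([2+2] cycloreversion to an alkene). C5 carries an ethyl group and a phenyl ring with a nitro group para to C5, and it bears no hydrogen. Its other two bonds are to C3 and O8, so C5 is a stereocentre as drawn. C3 is a methylene carbon between C5 and C6. The reactant is a single molecule holding one four-membered ring, and one member of that ring is oxygen. C6 is the carbonyl carbon, with its double-bonded oxygen outside the ring and a single bond to O8. On the product side stand two molecules. One is an alkene whose double bond joins C5 and C3, with the ethyl group and the nitrophenyl ring both on C5. C5 has three neighbours there, and the stereocentre of the reactant is gone. The other is carbon dioxide, built from C6, O8 and the oxygen that was the carbonyl oxygen. Two bonds break: C3-C6, between the methylene carbon and the carbonyl carbon, and C5-O8, between the carbon bearing the aryl ring and the ring oxygen. C3-C5 rises to a double bond. O8-C6 rises to a double bond. No pair of atoms that stood apart in the reactant is bonded on the product side. Only the level of the energy changes: the geometries are those of B3LYP-D3(BJ)/def2-SVP; by reaction energy is meant the difference between the separate, relaxed molecules of the two sides; all energies are electronic energies in the gas phase. This step's reaction energy is -12.5 kcal/mol at B3LYP/def2-SVP and -8.2 kcal/mol at B3LYP-D3(BJ)/def2-SVP; that is a shift of +4.3 kcal/mol. In this class, with 172 steps counted, the median shift is +4.2 kcal/mol, with eight of ten between +3.4 kcal/mol and +4.8 kcal/mol; among those counted, this step lies inside that span. For a further step in this class, the estimate of the reaction energy at B3LYP-D3(BJ)/def2-SVP is the value at B3LYP/def2-SVP plus 4.2 kcal/mol, with a margin of 0.8 kcal/mol (how far the span above reaches from its median); the margin tells how well the one level can stand in for the other in this class, not how accurate either is. Worked on this step, -12.5 kcal/mol plus 4.2 kcal/mol makes -8.3 kcal/mol; at B3LYP-D3(BJ)/def2-SVP the calculation gives -8.2 kcal/mol, a gap of 0.1 kcal/mol, inside the margin.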